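In the step `N[C:3](N)=[C:6]([NH2:9])[C:1]1(N)CC1>>N[C:3](N)([C-:6]=[NH2+:9])[C:1]1(N)CC1` the bond C1-C3 has to be made and the bond C1-C6 has to be broken. Steps of two public data sets, computed anew, with the same pattern of forming, breaking and order-changing bonds between the same elements make up its class.

What is the reactant? It is an alkene, with C3 and C6 joined by a double bond. C3 bears two amino groups. C6 bears the amino group of N9 and, as its third neighbour, C1. C1 belongs to a cyclopropane ring, whose other two members are methylene carbons, and it bears an amino group of its own. The molecule holds four amino groups in all: three on the alkene and one on the ring. It is neutral, and no atom in it carries a formal charge.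

Which bonds change at the reacting atoms? C1-C6 breaks and C1-C3 forms in the same step, so the ring carbon with its amino group passes from C6 to the adjacent C3. C6-C3 drops to a single bond, and C6-N9 rises to a double bond.

What does the product bear at these atoms? C3 now has four single bonds: to its two amino groups, to C1 and to C6. C6 has C3 and N9 as its two neighbours and carries a formal negative charge. N9 bears two hydrogens and carries a formal positive charge. The molecule as a whole stays neutral, and the cyclopropane ring is drawn unchanged on both sides.

What do the reacting atoms form at the saddle point? There, three of the four labelled atoms, C1, C3 and C6, form a ring, and the changing bond C6-N9 lies outside it.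

Counted from the minimum at the reactant end of the path: electronic energies, gas phase, geometries from B3LYP-D3(BJ)/def2-SVP throughout. The barrier of this step: 62.2 kcal/mol at M06-2X/def2-TZVP; 61.7 kcal/mol at ωB97M-V/def2-TZVP; the move, -0.5 kcal/mol. In its class, 116 steps computed alike, the same change comes to -0.3 kcal/mol in the median and to between -1.1 kcal/mol and +0.6 kcal/mol in eight of ten: this step lies inside that span. The class's median move, -0.3 kcal/mol, is small: what counts on a next step of this class computed alike is the allowance: the barrier at M06-2X/def2-TZVP with the median added came within 0.9 kcal/mol of the barrier at ωB97M-V/def2-TZVP in eight of ten or more of these steps. For this step too the sum came within the allowance: 61.9 kcal/mol, 0.2 kcal/mol from its barrier at ωB97M-V/def2-TZVP; with nothing added the two barriers lie 0.5 kcal/mol apart; this step is itself among the 116 steps counted.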